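The forecaster's first thought began from this drawing: `N#CC[N:7]=[N+:1]=[N-:8].CC(C)(C)C[C:3]#[CH:4]>>CC(C)(C)C[c:3]1[n:7](CC#N)[n:1][n:8][cH:4]1`. As drawn, from left to right, this step is a 1,3-dipolar cycloaddition of an azide to an alkyne. Partner A is `N#CC[N:7]=[N+:1]=[N-:8]`, which bears N1, N7 and N8, and partner B is `[CH:4]#[C:3]CC(C)(C)C`, which bears C3 and C4. The structures can be read plainly before anything is estimated. The three nitrogens of partner A stand in a row, with N7 at one end carrying the cyanomethyl group, N1 in the middle with a formal positive charge, and N8 at the other end with a formal negative charge. Partner B has a triple bond between C3 and C4; C3 carries the neopentyl group and C4 carries a hydrogen. Two bonds form, N7-C3 and N8-C4, and the product holds a five-membered ring in which the cyanomethyl group on N7 stands next to the neopentyl group on C3.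

The forecaster reasoned that the cyano group would draw electron density from N7 and would lower the azide orbitals. It reasoned, mistakenly, that N8 would then be the more nucleophilic end, which in an azide is the substituted nitrogen, here N7. The forecaster expected a large frontier-orbital gap for an alkyne with no activating group. It also reasoned that the neopentyl group beside the substituted nitrogen would add to the barrier. The forecaster argued that the entropy lost on joining two molecules would add a further amount of free energy. From these costs the forecaster inferred a single value for the barrier. The forecaster reasoned that N8-C4 would be the shorter forming bond because N8, which it had mistaken for the more nucleophilic nitrogen, should be the more reactive end and C4 the less shielded carbon. It expected N7-C3 to stay the longer one, between the internal nitrogen and the substituted carbon. The forecaster judged that both bonds would still be long at the saddle point and that the transition state would be early.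

In the calculation, the path has a single stage, and the saddle point has a single imaginary frequency of 410i cm-1. The terminal pair of atoms comes up for inspection here, and the optimised structure has an N8-C4 distance of 2.13 Å at the transition state. The forecast of 2.18 Å for N8-C4 is 0.05 Å longer than the calculated value and counts as a hit. At the substituted end the same structure has an N7-C3 distance of 2.26 Å. The forecast of 2.30 Å for N7-C3 is 0.04 Å longer than the calculated value and counts as a hit. The finished ring carries an N7-C3 distance of 1.37 Å at the product end of the path and an N8-C4 distance of 1.36 Å. In the motion that carries the system across the saddle point, N7-C3 makes up 33% of the stretching of the two forming bonds in the imaginary mode, and N8-C4 makes up 67% of the stretching of the two forming bonds in the imaginary mode.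

How much bonding lies behind those distances is a separate question, and bond orders are Wiberg bond orders in the IAO basis and charges are IAO charges, at B3LYP-D3(BJ)/def2-SVP. The new bonds carry a bond order of 0.24 for N7-C3 at the transition state and a bond order of 0.32 for N8-C4. Along the azide chain and the alkyne the computed values are a bond order of 1.42 for N7-N1, a bond order of 2.13 for N1-N8 and a bond order of 2.53 for C3-C4. Expressed as progress, N7-C3 has made 20% of its change in bond order, and N8-C4 has made 24% of its change in bond order. The two forming bonds have made 22% of their change in bond order on average, and the structure has a synchronicity of 0.90 at the transition state. The blind forecast that the transition state would be early holds: this is an early transition state. Between the partners, partner B has given up 0.06 e of charge at the transition state, and partner A has taken up 0.06 e of charge at the transition state.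

The energies remain. The setting, unless another is named: free energy (low modes after Grimme, 1 M), PBE0-D3(BJ)/def2-TZVP//B3LYP-D3(BJ)/def2-SVP, the gas phase, with a barrier measured from the separated molecules. Bringing each partner to its saddle-point geometry has a price, and the electronic distortion energy of partner A at B3LYP-D3(BJ)/def2-SVP in the gas phase, 19.4 kcal/mol, is larger than that of partner B, 7.4 kcal/mol. The 19.4 kcal/mol of electronic energy to distort partner A, the 7.4 kcal/mol of electronic energy to distort partner B and the electronic interaction energy of -13.9 kcal/mol between them add up to the barrier of 12.9 kcal/mol in electronic energy above the separated molecules at B3LYP-D3(BJ)/def2-SVP in the gas phase. Beyond the saddle point the path runs to the product, with a reaction energy of -59.4 kcal/mol between the separate, relaxed molecules of the two sides, in free energy (low modes after Grimme, 1 M) at PBE0-D3(BJ)/def2-TZVP//B3LYP-D3(BJ)/def2-SVP in the gas phase. The height of the barrier itself can be followed across several functionals. Level after level on the same structures (the saddle point and the minima on both sides, from B3LYP-D3(BJ)/def2-SVP), the barrier in free energy (low modes after Grimme, 1 M) above the separated molecules in the gas phase reads 24.8 kcal/mol at B3LYP-D3(BJ)/def2-SVP, 23.1 kcal/mol at B3LYP-D3(BJ)/6-31G(d), 30.7 kcal/mol at ωB97M-V/def2-TZVP, 32.6 kcal/mol at ωB97X-D/def2-TZVP and 27.8 kcal/mol at PBE0-D3(BJ)/def2-TZVP. The blind forecast of 28.0 kcal/mol for the barrier in free energy (low modes after Grimme, 1 M) above the separated molecules at PBE0-D3(BJ)/def2-TZVP//B3LYP-D3(BJ)/def2-SVP in the gas phase lies 0.2 kcal/mol over the calculated value and counts as a hit. For steps of this kind the more reliable ωB97M-V/def2-TZVP puts the reaction energy about 3 kcal/mol higher than PBE0-D3(BJ)/def2-TZVP does, which would make it about -56 kcal/mol in free energy for this step.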